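`CC(C)(C)[C@@H:8]1[O:6][C:7](=O)[C:5]1(C)C`

Bonds to keep track of: C5-C8, O6-C7, C5-C7 and C8-O6, all four in this reaction as drawn: `CC(C)(C)[C@@H:8]1[O:6][C:7](=O)[C:5]1(C)C>>CC(C)(C)[CH:8]=[O:6].C[C:5](C)=[C:7]=O`. As drawn, from left to right, this step is a [2+2] cycloreversion of a beta-lactone to a ketene and a carbonyl compound.

The reactant, `CC(C)(C)[C@@H:8]1[O:6][C:7](=O)[C:5]1(C)C`, is built on a four-membered ring of C5, C7, O6 and C8. Going round it, C8 is joined to O6 and to C5, and it also carries one hydrogen and a tert-butyl group. As drawn, C8 is the one stereocentre in the molecule. O6 is the ring oxygen and links C8 to C7. C7 is the carbonyl carbon of the lactone: it sits between O6 and C5 and has a double bond to an oxygen outside the ring. That outside oxygen has no label, and its double bond to C7 is drawn the same on both sides of the arrow. C5 has no hydrogen. It is a quaternary carbon, bonded to C7, to C8 and to two methyl groups.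

Two bonds break: C5-C8, a carbon-carbon bond, and O6-C7, the ring's carbon-oxygen bond on the carbonyl side. These two bonds share no atom, so the ring separates into two fragments, one holding C8 and O6, the other holding C5 and C7. C8-O6 rises to a double bond, and C5-C7 rises to a double bond. The first fragment is the aldehyde `CC(C)(C)[CH:8]=[O:6]`, whose carbonyl carbon C8 bears the hydrogen and the tert-butyl group, with no stereocentre left. The second is the ketene `C[C:5](C)=[C:7]=O`, in which C5 bears the two methyl groups and C7 has two double bonds, one to C5 and one to its oxygen.

Both barriers are electronic energies in the gas phase, counted from the reactant at its lowest located minimum, on geometries from B3LYP-D3(BJ)/def2-SVP. Between B3LYP-D3(BJ)/def2-SVP and B3LYP-D3(BJ)/def2-TZVP this step's barrier moves by -2.9 kcal/mol: from 55.2 kcal/mol to 52.3 kcal/mol. For that change the class's median is -2.7 kcal/mol over 161 steps computed alike; eight of ten lie between -3.6 kcal/mol and -2.3 kcal/mol; this step lies inside that span. Add the class's median to a barrier at B3LYP-D3(BJ)/def2-SVP: in eight of ten or more of these steps the sum lay within 0.9 kcal/mol of the barrier at B3LYP-D3(BJ)/def2-TZVP; on a next step of the class allow for as much. For this step too the sum came within the allowance: 52.5 kcal/mol, 0.2 kcal/mol from its barrier at B3LYP-D3(BJ)/def2-TZVP. This step's barrier is better taken from ωB97M-V/def2-TZVP, which on the same geometries gives 59.7 kcal/mol.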